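The forecaster had the structures, the bonds that change, the level and the medium in view, and it had no number of the calculation at all. The reaction as drawn is `Cl[C:2]([CH:7]=[CH2:8])=[CH2:1].Fc1cccc(C[CH:9]=[O:3])c1>>Fc1cccc(C[C@H:9]2[CH2:8][CH:7]=[C:2](Cl)[CH2:1][O:3]2)c1`. As drawn, from left to right, this step is a hetero-Diels-Alder reaction of a diene with a heterodienophile. Partner A is `[CH2:8]=[CH:7][C:2](=[CH2:1])Cl`, which bears C1, C2, C7 and C8, and partner B is `[O:3]=[CH:9]Cc1cccc(F)c1`, which bears O3 and C9. In the first molecule C1 and C8 are the two terminal methylene carbons of the diene, and C2 carries the chlorine. In the second molecule C9 is the aldehyde carbon, and it is linked through a methylene group to a phenyl ring with fluorine in the meta position. Two bonds form, C8-C9 and C1-O3, and they close a six-membered ring that contains oxygen. In the drawn product C7-C2 rises to a double bond, C8-C7 and C2-C1 drop to single bonds, and C9-O3 drops to a single bond. The chlorine stays on C2.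

The forecaster reasoned that an aldehyde carbonyl would be a poor dienophile. It reasoned that the diene should also lose its conjugation on the way to the saddle point. From these two points it guessed a figure for the barrier. The forecaster thought the carbon-carbon bond would be the stronger and more covalent interaction. It expected the end of the diene at C8 to pair well with the carbonyl carbon C9. It reasoned that C8-C9 would be fairly advanced at the transition state and that C1-O3 would remain long. The forecaster thought the chlorine at C2 would push the making of C1-O3 still further behind. The forecaster concluded that the transition state would be central since one bond should be well formed and the other barely begun.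

Along the reaction coordinate, the path runs in one stage. The transition state is endo, and its reacting atoms form a ring of six. The optimised saddle point has C8-C9 measuring 2.05 Å at the transition state. The forecast of 2.12 Å for C8-C9 is 0.07 Å longer than the calculated value and counts as a hit. For the other new bond the same structure shows C1-O3 measuring 2.03 Å; the forecast of 2.50 Å for C1-O3 is 0.47 Å longer than the calculated value. The finished ring has C8-C9 measuring 1.53 Å at the product end of the path and C1-O3 measuring 1.41 Å.

Lengths alone leave open how much bonding each contact carries. The bond orders are of Wiberg's kind, in the IAO basis and the charges are IAO charges, at B3LYP-D3(BJ)/def2-SVP. The saddle point has C8-C9 with a bond order of 0.46 at the transition state and C1-O3 with a bond order of 0.36. Within the carbon chain of the diene the structure has C7-C2 with a bond order of 1.38, C8-C7 with a bond order of 1.42 and C2-C1 with a bond order of 1.45. The carbonyl group keeps C9-O3 with a bond order of 1.44. On the scale from reactants to product, C8-C9 stands at 47% of its change in bond order, and C1-O3 stands at 36% of its change in bond order. The two forming bonds have made 42% of their change in bond order on average, and the structure has a synchronicity of 0.88 at the transition state. The blind forecast that the transition state would be central holds: the saddle point is central.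

The charges come next, each atom with its two values along the path. The aldehyde carbon shows a charge of 0.29 e on C9 at the reactant end of the path and then a charge of 0.17 e on C9 at the transition state. The oxygen shows a charge of -0.38 e on O3 at the reactant end of the path and then a charge of -0.44 e on O3 at the transition state. At the diene ends the calculation has a charge of -0.31 e on C1 at the reactant end of the path and then a charge of -0.14 e on C1 at the transition state, and for the other end a charge of -0.27 e on C8 at the reactant end of the path and then a charge of -0.29 e on C8 at the transition state.

For the energies from here on, the level is ωB97M-V/def2-TZVP//B3LYP-D3(BJ)/def2-SVP in the gas phase, the energies are given in electronic energy and a barrier is counted from the separated molecules, unless something else is named. The orbitals of the first molecule are the HOMO of partner A at -6.7 eV at B3LYP-D3(BJ)/def2-SVP and the LUMO of partner A at -1.3 eV at B3LYP-D3(BJ)/def2-SVP. Those of the aldehyde are the HOMO of partner B at -6.9 eV at B3LYP-D3(BJ)/def2-SVP and the LUMO of partner B at -1.2 eV at B3LYP-D3(BJ)/def2-SVP. The gap from the HOMO of partner A to the LUMO of partner B at B3LYP-D3(BJ)/def2-SVP, 5.6 eV, and the gap from the HOMO of partner B to the LUMO of partner A at B3LYP-D3(BJ)/def2-SVP, 5.7 eV, are about the same. The step as a whole comes with a -29.4 kcal/mol reaction energy at ωB97M-V/def2-TZVP//B3LYP-D3(BJ)/def2-SVP in the gas phase, in electronic energy, between the separate, relaxed molecules of the two sides.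

What remains is the cost of reaching the saddle point, beginning with the price of bending each molecule into its shape there. The electronic distortion energy of partner A at B3LYP-D3(BJ)/def2-SVP in the gas phase, 26.9 kcal/mol, is larger than that of partner B, 14.9 kcal/mol. The two bent molecules then meet with an electronic interaction energy of -24.1 kcal/mol between the two distorted partners at the transition state at B3LYP-D3(BJ)/def2-SVP in the gas phase. The 26.9 kcal/mol of electronic energy to distort partner A, the 14.9 kcal/mol of electronic energy to distort partner B and the electronic interaction energy of -24.1 kcal/mol between them add up to the barrier of 17.7 kcal/mol in electronic energy above the separated molecules at B3LYP-D3(BJ)/def2-SVP in the gas phase. The climb of the step is a 25.1 kcal/mol barrier at ωB97M-V/def2-TZVP//B3LYP-D3(BJ)/def2-SVP in the gas phase, in electronic energy, above the separated molecules. The blind forecast of 26.0 kcal/mol for the barrier in electronic energy above the separated molecules at ωB97M-V/def2-TZVP//B3LYP-D3(BJ)/def2-SVP in the gas phase lies 0.9 kcal/mol over the calculated value and counts as a hit.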